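`CC(=O)O[C@@H:2]([CH2:6][CH:7]=[CH2:3])[CH:5]=[CH2:4]>>CC(=O)O/[CH:2]=[CH:5]/[CH2:4][CH2:3][CH:7]=[CH2:6]`

`CC(C)[C@@H:2]([CH2:6][CH:7]=[CH2:3])[CH:5]=[CH2:4]>>CC(C)/[CH:2]=[CH:5]/[CH2:4][CH2:3][CH:7]=[CH2:6]`

Each of the two reactions drawn here, read from left to right, is a Cope rearrangement.

The same six-carbon chain reacts in the acetoxy member and the isopropyl member, and the labels run the same way along it. C4 is doubly bonded to C5, C5 is joined to C2, C2 to C6, C6 to C7, and C7 is doubly bonded to C3. So each starting molecule has a vinyl arm on C2 (C5 and C4) and an allyl arm on C2 (C6, C7 and C3), with a hydrogen on C2 as well. In both reactions, C3-C4 forms and C6-C2 breaks. C3-C7 drops to a single bond and C7-C6 rises to a double bond; C5-C4 drops to a single bond and C2-C5 rises to a double bond. The one change is the group on C2: the acetoxy member has an acetoxy group, bound through oxygen, and the isopropyl member has an isopropyl group, bound through its central carbon. That group sits directly on an atom that loses a bond, C2, and it stays there. Each product is an open chain with a terminal double bond at C7-C6, two methylene carbons, C3 and C4, in the middle, and a double bond at C2-C5, drawn trans, with the group on C2.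

Either member's barrier starts from the reactant at its lowest located minimum; every barrier below is an electronic energy in the gas phase; the energies at both levels rest on the geometries optimised at B3LYP-D3(BJ)/def2-SVP; at 1.0 kcal/mol or less a gap counts as too close to call.

The acetoxy member's barrier stands at 32.1 kcal/mol and the isopropyl member's at 31.7 kcal/mol at B3LYP-D3(BJ)/def2-SVP, a gap of 0.4 kcal/mol: too close to call.

At B3LYP-D3(BJ)/def2-TZVP one finds a barrier of 32.6 kcal/mol for the acetoxy member and of 31.5 kcal/mol for the isopropyl member: the isopropyl member has the lower barrier, by 1.1 kcal/mol.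

The change from B3LYP-D3(BJ)/def2-SVP to B3LYP-D3(BJ)/def2-TZVP moves the acetoxy member's barrier by +0.5 kcal/mol and the isopropyl member's by -0.2 kcal/mol; the isopropyl member's barrier less the acetoxy member's makes a gap of -0.4 kcal/mol before the change and of -1.1 kcal/mol after, a move of 0.7 kcal/mol.

Taking the counted pairs of the class together, 279 pairs of 226 reactions, by size, the median move is 0.4 kcal/mol for a barrier and 0.3 kcal/mol for a gap, and eight gaps of ten move by 0.6 kcal/mol or less; taken over the 170 pairs whose gap is called at B3LYP-D3(BJ)/def2-SVP: the same order at B3LYP-D3(BJ)/def2-TZVP in 158, the other order in none, too close to call in 12; the class's count takes in this pair too.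

When a further pair of the class is taken up, carry the gap over from B3LYP-D3(BJ)/def2-SVP to B3LYP-D3(BJ)/def2-TZVP unchanged and allow 0.6 kcal/mol, which covers eight cases of ten; against a gap's 0.3 kcal/mol, a barrier's own median move is 0.4 kcal/mol: more, but not twice as much; these numbers are on the change of level alone, not on how true either level is.

This pair's gap moves by 0.7 kcal/mol, beyond the allowance of 0.6 kcal/mol; the order of the two is too close to call at B3LYP-D3(BJ)/def2-SVP and called at B3LYP-D3(BJ)/def2-TZVP, with the isopropyl member the lower.

How often such an estimate holds was counted on some computed cases of the class; for further cases it may hold less often.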